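Which number is "the barrier" of this step, when one saddle point can be quoted in so many ways?

In `C[C:5]#[N+:1][N-:9]/[CH:6]=[N:4]/c1ccc([N+](=O)[O-])cc1>>C[c:5]1[n:1][n:9][cH:6][n:4]1-c1ccc([N+](=O)[O-])cc1`, the bond to be made is C5-N4, and as drawn no bond breaks. N4 carries the nitrophenyl ring and C5 carries the methyl group. The product, on the right of the arrow, holds a five-membered ring with three nitrogen atoms. Around the new bond the drawing rearranges: C6-N4 drops to a single bond, N9-C6 rises to a double bond and C5-N1 drops to a double bond. As drawn, from left to right, this step is a ring closure of an N-imidoyl nitrile imine to a 4H-1,2,4-triazole.

So the structures pose a few plain questions. How high does the saddle point stand above the reactant? Does that height stay put when the kind of energy changes? Does it stay put when other levels are applied to the same structures? A barrier is only a number once you have said what it counts, so we fix a convention before anything else. The level is ωB97M-V/def2-TZVP//B3LYP-D3(BJ)/def2-SVP in the gas phase and the energies are given in electronic energy, unless something else is named; a barrier is counted from the minimum at the reactant end of the path. The calculation gives the step a barrier of 5.3 kcal/mol in electronic energy above the minimum at the reactant end of the path at ωB97M-V/def2-TZVP//B3LYP-D3(BJ)/def2-SVP in the gas phase.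

Now walk through the kinds of energy, one at a time, always at the same saddle point. Zero-point energy comes first: the step has a barrier of 4.7 kcal/mol in electronic energy with zero-point energy above the minimum at the reactant end of the path at ωB97M-V/def2-TZVP//B3LYP-D3(BJ)/def2-SVP in the gas phase. Going from electronic energy to electronic energy with zero-point energy at B3LYP-D3(BJ)/def2-SVP in the gas phase moves the barrier, counted from the minimum at the reactant end of the path, by 0.6 kcal/mol, which counts as about the same.

The next kind needs a definition. The enthalpy of activation is the difference in enthalpy between the saddle point and the reactant minimum, with the zero-point and thermal terms included on both sides. For this quantity the step has a barrier of 4.1 kcal/mol in enthalpy above the minimum at the reactant end of the path at ωB97M-V/def2-TZVP//B3LYP-D3(BJ)/def2-SVP in the gas phase. Going from electronic energy to enthalpy at B3LYP-D3(BJ)/def2-SVP in the gas phase lowers the barrier, counted from the minimum at the reactant end of the path, by 1.2 kcal/mol.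

Free energy is next, and here the step has a barrier of 6.0 kcal/mol in free energy (harmonic, 1 atm) above the minimum at the reactant end of the path at ωB97M-V/def2-TZVP//B3LYP-D3(BJ)/def2-SVP in the gas phase. Going from electronic energy to free energy (harmonic, 1 atm) at B3LYP-D3(BJ)/def2-SVP in the gas phase moves the barrier, counted from the minimum at the reactant end of the path, by 0.7 kcal/mol, which counts as about the same. Now the low modes get their own treatment, and the step shows a barrier of 5.4 kcal/mol in free energy (low modes after Grimme, 1 atm) above the minimum at the reactant end of the path at ωB97M-V/def2-TZVP//B3LYP-D3(BJ)/def2-SVP in the gas phase. Going from electronic energy to free energy (low modes after Grimme, 1 atm) at B3LYP-D3(BJ)/def2-SVP in the gas phase moves the barrier, counted from the minimum at the reactant end of the path, by 0.1 kcal/mol, which counts as about the same.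

Last comes the standard state. With the harmonic treatment the step has a barrier of 6.0 kcal/mol in free energy (harmonic, 1 M) above the minimum at the reactant end of the path at ωB97M-V/def2-TZVP//B3LYP-D3(BJ)/def2-SVP in the gas phase. Going from electronic energy to free energy (harmonic, 1 M) at B3LYP-D3(BJ)/def2-SVP in the gas phase moves the barrier, counted from the minimum at the reactant end of the path, by 0.7 kcal/mol, which counts as about the same. With the low modes treated as before, the step shows a barrier of 5.4 kcal/mol in free energy (low modes after Grimme, 1 M) above the minimum at the reactant end of the path at ωB97M-V/def2-TZVP//B3LYP-D3(BJ)/def2-SVP in the gas phase. Going from electronic energy to free energy (low modes after Grimme, 1 M) at B3LYP-D3(BJ)/def2-SVP in the gas phase moves the barrier, counted from the minimum at the reactant end of the path, by 0.1 kcal/mol, which counts as about the same.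

Now hold the structures fixed and ask what other levels make of them. Side by side, the barrier in electronic energy above the minimum at the reactant end of the path in the gas phase, always with the saddle point and the minima on both sides as optimised at B3LYP-D3(BJ)/def2-SVP, comes to 6.7 kcal/mol at B3LYP-D3(BJ)/def2-SVP, 7.0 kcal/mol at M06-2X/6-311+G(d,p), 7.0 kcal/mol at M06-2X/6-31G(d) and 5.3 kcal/mol at ωB97M-V/def2-TZVP. Set against the level that produced the geometries, in electronic energy in the gas phase, the change from B3LYP-D3(BJ)/def2-SVP to M06-2X/6-311+G(d,p)//B3LYP-D3(BJ)/def2-SVP moves the barrier, counted from the minimum at the reactant end of the path, by 0.3 kcal/mol, which counts as about the same. With the other basis set, in electronic energy in the gas phase, the change from B3LYP-D3(BJ)/def2-SVP to M06-2X/6-31G(d)//B3LYP-D3(BJ)/def2-SVP moves the barrier, counted from the minimum at the reactant end of the path, by 0.3 kcal/mol, which counts as about the same.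

Where does the step lead? The step has a reaction energy of -52.7 kcal/mol in electronic energy between the minima at the two ends of the path at ωB97M-V/def2-TZVP//B3LYP-D3(BJ)/def2-SVP in the gas phase. It shows a reaction energy of -44.7 kcal/mol in electronic energy between the minima at the two ends of the path at B3LYP-D3(BJ)/def2-SVP in the gas phase.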